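`C[C@]1(C=O)C[C@:2]2(C)[N:7]=[CH:9][C@H:5]1[N:4]=[N:1]2>>C[C@]1(C=O)C[C:2](C)=[N:7][CH:9]=[CH:5]1.[N:4]#[N:1]`

`CC[C@@]1(C)C[C@:2]2(C)[N:7]=[CH:9][C@H:5]1[N:4]=[N:1]2>>CC[C@@]1(C)C[C:2](C)=[N:7][CH:9]=[CH:5]1.[N:4]#[N:1]`

The pair shown is made of two reactions of a single class: each time, from left to right as drawn, a retro-Diels-Alder loss of dinitrogen from the bridged adduct of an azine and an alkene or allene.

The formyl member and the ethyl member share one bicyclic frame on the left-hand side, a single molecule with the bridgehead atoms C2 and C5. Three bridges of two atoms each link these bridgeheads: N1 and N4, with a double bond between them; N7 and C9, also doubly bonded; and a methylene group on C2 joined to a quaternary carbon on C5. On the right-hand side of each reaction stand two molecules, dinitrogen and a six-membered ring with one nitrogen atom. The same bonds change in both members. C2-N1 breaks, and N4-C5 breaks. C2-N7 rises to a double bond, C5-C9 rises to a double bond, and C9-N7 drops to a single bond. N1-N4 rises to a triple bond in dinitrogen. The one group that differs stands on the quaternary carbon: a formyl group in the formyl member, an ethyl group in the ethyl member. On each side that carbon is bonded to C5, which on the right-hand side belongs to the C5-C9 double bond, and the methylene group separates it from C2. The group sits next to an atom whose bonds change.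

The four reaction energies are electronic energies, computed at B3LYP-D3(BJ)/def2-SVP; the same structures, those optimised in the gas phase, are used in both media; a reaction energy is, for both members, the difference between the separate, relaxed molecules of the two sides, left-hand side subtracted from right-hand side; which member has the lower, that is the more negative, reaction energy is said only for differences above 1.0 kcal/mol. In the gas phase the reaction energy of the formyl member is -34.1 kcal/mol and that of the ethyl member -32.5 kcal/mol, so that the formyl member lies 1.6 kcal/mol lower. The formyl member has a reaction energy of -32.6 kcal/mol in a conductor-like polarizable continuum model of toluene, the ethyl member one of -31.2 kcal/mol: a difference of 1.4 kcal/mol, and the formyl member lies lower. On paper, the ethyl member's reaction forwards and the formyl member's backwards add up to an exchange, whose energy is the ethyl member's reaction energy less the formyl member's. The step from the gas phase to the conductor-like model of toluene changes the reaction energy of the formyl member by +1.5 kcal/mol and that of the ethyl member by +1.3 kcal/mol; the difference between the two changes by 0.2 kcal/mol, from +1.6 kcal/mol to +1.4 kcal/mol. Within the class (416 counted pairs from 385 reactions), by size, reaction energies shift by 1.3 kcal/mol in the median and differences change by 0.2 kcal/mol; eight in ten differences change by no more than 0.4 kcal/mol; a lower member is named in the gas phase in 191 pairs; in the conductor-like model of toluene that member stays lower in 179, gives way in none, and the call is too close in 12; this pair was itself counted for the class. For one more pair from the class, the difference in the gas phase serves as the estimate in the conductor-like model of toluene, to within 0.4 kcal/mol eight times out of ten; the lower member stays the lower in 179 of 191 pairs that can be ranked; one reaction energy alone shifts by 1.3 kcal/mol in the median, at least double the 0.2 kcal/mol of a difference; the 0.4 kcal/mol reflects how the differences scatter, not how accurate the continuum model is. For this pair the rule is off by 0.2 kcal/mol, a miss within the 0.4 kcal/mol that covers eight pairs in ten; and the formyl member keeps the lower reaction energy from the gas phase to the conductor-like model of toluene.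

How often such an estimate holds was counted on some computed cases of the class; for further cases it may hold less often.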